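`FC(F)[C:6]#[N+:1][S-:4].FC(F)(F)[N:9]=[CH2:2]`

Let us start at C6, the one position we vary. Four groups stand there in turn: difluoromethyl, hydrogen, methyl and trifluoromethyl. We write the difluoromethyl case out in full on the board: `FC(F)[C:6]#[N+:1][S-:4].FC(F)(F)[N:9]=[CH2:2]>>FC(F)[C:6]1=[N:1][S:4][CH2:2][N:9]1C(F)(F)F`.

The carbon that bears the varied group belongs to a short chain of three atoms, C6, N1 and S4, and each of the four reactants has that chain: `FC(F)[C:6]#[N+:1][S-:4]`, `[CH:6]#[N+:1][S-:4]`, `C[C:6]#[N+:1][S-:4]` and `FC(F)(F)[C:6]#[N+:1][S-:4]`. As drawn, N1 carries a formal positive charge and S4 a formal negative one. The partner stays the same throughout: `[CH2:2]=[N:9]C(F)(F)F`, with a methylene end at C2 and a trifluoromethyl group on N9. That group on N9 is present in all four members, whatever stands on C6.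

What do the four share? Two new bonds form, C6-N9 and S4-C2. N9-C2 drops to a single bond. The drawn triple bond of the chain becomes the double bond between C6 and N1, and both formal charges are gone. Each product is a five-membered ring, such as `FC(F)C1=NSCN1C(F)(F)F`.

What differs, then? Only the group directly attached to C6, which is itself a reacting atom. From that group, S4 lies on the far side of N1. We can sort the four by what is drawn there. Hydrogen puts no further carbon on the ring. The other three each put a carbon there, and that carbon bears no fluorine in the methyl member, two in the difluoromethyl member and three in the trifluoromethyl member.

So we have some open questions. How high is each climb? Do the three carbon groups stand together? And which other quantity changes along with the barrier?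

Energies come next, and we fix our convention: barriers are counted from the separated molecules; unless something else is named they are given in electronic energy, in the gas phase, at ωB97M-V/def2-TZVP//B3LYP-D3(BJ)/def2-SVP. In rising order of the barrier in electronic energy above the separated molecules at ωB97M-V/def2-TZVP//B3LYP-D3(BJ)/def2-SVP in the gas phase: the methyl member, 0.2 kcal/mol, and the difluoromethyl member, 0.6 kcal/mol, about the same; the trifluoromethyl member, 1.8 kcal/mol, and the hydrogen member, 2.5 kcal/mol, about the same. The series spans a range of 2.3 kcal/mol between the lowest and the highest value of the barrier in electronic energy above the separated molecules at ωB97M-V/def2-TZVP//B3LYP-D3(BJ)/def2-SVP in the gas phase in the series.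

Does the reaction energy go along with the barrier here? In rising order of the reaction energy in electronic energy between the separate, relaxed molecules of the two sides at ωB97M-V/def2-TZVP//B3LYP-D3(BJ)/def2-SVP in the gas phase: the trifluoromethyl member, -52.8 kcal/mol, and the difluoromethyl member, -52.7 kcal/mol, about the same; the hydrogen member, -50.7 kcal/mol; the methyl member, -47.4 kcal/mol. Among the four members, in two of the three pairs that differ in both, the lower barrier in electronic energy above the separated molecules at ωB97M-V/def2-TZVP//B3LYP-D3(BJ)/def2-SVP in the gas phase goes with the higher reaction energy between the separate, relaxed molecules of the two sides, in the other one with the lower: the two do not go one way together; in one further pair the barrier differs though the reaction energy does not. Now we turn to the transition states themselves.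

We need our terms for that: by bond order is meant the Wiberg bond order in the IAO basis, by charge the IAO charge, at B3LYP-D3(BJ)/def2-SVP. Where on the path do these saddle points stand? The transition state is early in all four members.

How far has each new bond come? Take S4-C2 and read across the members: in rising order of the share of its change in bond order that S4-C2 has made at the transition state: the trifluoromethyl member, 25%, and the hydrogen member, 29%, and the difluoromethyl member, 30%, about the same; the methyl member, 36%. For the other new bond, C6-N9 has made 24% of its change in bond order at the transition state of the difluoromethyl member, and C6-N9 has made 24% of its change in bond order at the transition state of the hydrogen member. Likewise, C6-N9 has made 24% of its change in bond order at the transition state of the methyl member, and C6-N9 has made 25% of its change in bond order at the transition state of the trifluoromethyl member. Reading the two new bonds against each other, S4-C2 and C6-N9 are about equally far along at the transition state of the hydrogen member, and C6-N9 and S4-C2 are about equally far along at the transition state of the trifluoromethyl member.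

Charges are the last thing on our list. We begin with the sulfur end of the chain, the atom drawn with the formal negative charge: in rising order of the charge on S4 at the transition state: the trifluoromethyl member, 0.01 e, and the hydrogen member, 0.02 e, and the methyl member, 0.02 e, about the same; the difluoromethyl member, 0.05 e.

Now we walk over to C6, the atom that carries the varied group. There the calculation has a charge of 0.12 e on C6 at the transition state of the difluoromethyl member, beside a charge of 0.02 e on C6 at the transition state of the hydrogen member. The other two members show a charge of 0.21 e on C6 at the transition state of the methyl member and a charge of 0.10 e on C6 at the transition state of the trifluoromethyl member.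

Does the charge on C6 go along with the barrier?

Among the four members, in every pair that differs in both, the lower barrier in electronic energy above the separated molecules at ωB97M-V/def2-TZVP//B3LYP-D3(BJ)/def2-SVP in the gas phase goes with the more positive charge on C6 at the transition state; in one further pair the barrier differs though that charge does not.

Now we cross to N9, the nitrogen of the partner. In the optimised structures it bears a charge of -0.33 e on N9 at the transition state of the difluoromethyl member, beside a charge of -0.32 e on N9 at the transition state of the hydrogen member. The remaining two have a charge of -0.35 e on N9 at the transition state of the methyl member and a charge of -0.29 e on N9 at the transition state of the trifluoromethyl member.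

Does the charge on N9 go along with the barrier?

Among the four members, in every pair that differs in both, the lower barrier in electronic energy above the separated molecules at ωB97M-V/def2-TZVP//B3LYP-D3(BJ)/def2-SVP in the gas phase goes with the more negative charge on N9 at the transition state; in one further pair the barrier differs though that charge does not.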